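`N#C[C:9]#[N+:5][N-:8]c1ccccc1.N#CC[N:7]=[CH2:3]`

Student: What happens, bond by bond, when these two molecules react?

Tutor: Start with the ring of five atoms in which the bonds change: C9, N5 and N8 from one molecule, N7 and C3 from the other. Here is the reaction as drawn: `N#C[C:9]#[N+:5][N-:8]c1ccccc1.N#CC[N:7]=[CH2:3]>>N#CC[N:7]1[C:9](C#N)=[N:5][N:8](c2ccccc2)[CH2:3]1`. On the left, C9 carries a cyano group and is drawn with a triple bond to N5, which has the formal plus charge. N5 is joined to N8, which has the formal minus charge and a phenyl group. In the other molecule, N7 carries a cyanomethyl group and is drawn with a double bond to C3, a methylene carbon.

Two bonds form, C9-N7 and N8-C3, each joining an end of one molecule to an end of the other. N5 stands between C9 and N8 and receives no new bond. N7-C3 drops to a single bond, and C9-N5 is drawn double on the right. There, C9 keeps its cyano group, N8 keeps its phenyl group and N7 keeps its cyanomethyl group, while C3 stands between N7 and N8 as a ring methylene. The formal charges on N5 and N8 are gone on the right.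

The step drawn here, read from left to right, is a 1,3-dipolar cycloaddition of a nitrile imine to an imine.

Two conventions come in here. What follows is electronic energy at B3LYP-D3(BJ)/def2-SVP in the gas phase wherever nothing else is named, with each barrier counted from the complex of the two partners. By bond order is meant the Wiberg bond order in the IAO basis, by charge the IAO charge.

Where does the transition state lie? The transition state comes at 22% of the stretch of the path in which the bonds change.

How high is the transition state? Its height comes out as a barrier in electronic energy above the complex of the two partners at B3LYP-D3(BJ)/def2-SVP in the gas phase that comes to 7.4 kcal/mol. Beside it stands a barrier in electronic energy above the complex of the two partners at ωB97M-V/def2-TZVP//B3LYP-D3(BJ)/def2-SVP in the gas phase that comes to 8.7 kcal/mol.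

How far have the bond changes come at the transition state? Judged by how far the bond changes have come at the transition state, 20% on average (under 40% early, over 60% late), the transition state is early; the per cent of the stretch says where it lies on the way, which is another measure.

Take the distances C9-N7 and N8-C3: 22% into the stretch of the path in which the bonds change, the electronic energy at B3LYP-D3(BJ)/def2-SVP in the gas phase stands at 7.4 kcal/mol above the complex of the two partners; C9-N7 is 2.15 Å long (bond order 0.25), N8-C3 is 2.48 Å long (0.16).

Do C9-N7 and N8-C3 change together, or one after the other? Along the path C9-N7 changes before N8-C3. C9-N7 is half changed at 35% of the stretch of the path in which the bonds change, and N8-C3 is half changed at 65% of that stretch.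

Now return to C9-N7 and N8-C3: 76% into the stretch of the path in which the bonds change, the electronic energy at B3LYP-D3(BJ)/def2-SVP in the gas phase stands at 23.4 kcal/mol below the complex of the two partners; C9-N7 is 1.45 Å long (bond order 0.97), N8-C3 is 1.91 Å long (0.64). The point at 76% of that stretch is not the path's end: its energy stands 28.0 kcal/mol above the minimum at the product end of the path. The calculation finds a reaction energy in electronic energy between the minima at the two ends of the path at B3LYP-D3(BJ)/def2-SVP in the gas phase that comes to -51.4 kcal/mol.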